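The forecaster thought of a methyl carbon held by a positively charged sulfur. The step is drawn as `[OH-:9].C[S@@+:6](Cc1ccc([N+](=O)[O-])cc1)[CH3:7]>>[OH:9][CH3:7].C[S:6]Cc1ccc([N+](=O)[O-])cc1`.

The step drawn here, read from left to right, is a bimolecular nucleophilic substitution at an onium salt by an anion.

Partner A is `[OH-:9]`, which bears O9, and partner B is `C[S+:6]([CH3:7])Cc1ccc([N+](=O)[O-])cc1`, which bears S6 and C7.

What do the structures show? Partner A is a single oxygen with one hydrogen and a negative charge. In partner B, S6 bears C7, a second methyl group and a methylene group, and that methylene group leads to a benzene ring with a nitro group. Across the arrow, O9-C7 forms and C7-S6 breaks. The ring and the nitro group stand outside these two bonds. The drawn products carry no formal charge overall: one is a small alcohol, the other a sulfide that keeps the ring.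

How high should the climb be? The forecaster reasoned that an anion meeting a cation should start from a complex of the two. It argued that the loss of charge on the way to the transition state should keep the barrier down. It expected the open methyl carbon to help as well. The forecaster thought that a neutral sulfide should be an excellent leaving group. It reasoned that the positive charge should vanish as S6 departs. The forecaster guessed a value for the climb above the complex from these points.

How long should the two bonds be at the transition state? The forecaster expected C7-S6 to be stretched from its normal length. It expected O9-C7 to be still long on the way to its final length. It guessed a value for each.

What should the transition state look like? The forecaster pictured a fairly symmetric structure. It judged the position central.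

Now to the optimised structures, and to the new bond. The path ends with O9-C7 measuring 1.42 Å at the product end of the path, and the saddle point has O9-C7 measuring 2.18 Å at the transition state. The forecast of 2.10 Å for O9-C7 came out 0.08 Å too short, which counts as a hit.

The bond to sulfur comes next. The path opens with C7-S6 measuring 1.81 Å at the reactant end of the path, and the saddle point has C7-S6 measuring 2.16 Å at the transition state. The forecast of 2.30 Å for C7-S6 came out 0.14 Å too long, which counts as a hit.

Does the path pause anywhere between its two ends? The path runs in one stage. The structure at its top carries a single imaginary frequency of 530i cm-1. The three reacting atoms stand with an angle O9-C7-S6 of 178° at the transition state.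

How far have the bonds come at that point? For this question and the charges, bond orders are Wiberg bond orders in the IAO basis and charges are IAO charges, at B3LYP-D3(BJ)/ma-def2-SVP (with p functions on hydrogen). The computed structure has O9-C7 with a bond order of 0.32 at the transition state and C7-S6 with a bond order of 0.61. O9-C7 stands at 32% of its change in bond order, and C7-S6 stands at 39% of its change in bond order. On average the two forming and breaking bonds stand at 36% of their change in bond order. The blind forecast that the transition state would be central does not hold: the saddle point is early.

What moves in the imaginary mode? O9-C7 makes up 56% of the stretching of the two forming and breaking bonds in the imaginary mode, and C7-S6 makes up 44% of the stretching of the two forming and breaking bonds in the imaginary mode.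

Where does the charge go? At the oxygen, the calculation sets -1.29 e on O9 at the reactant end of the path beside -1.05 e on O9 at the transition state. The methyl carbon has -0.48 e on C7 at the reactant end of the path and then -0.30 e on C7 at the transition state. At the sulfur stand 0.74 e on S6 at the reactant end of the path and then 0.43 e on S6 at the transition state. Between the two partners, partner A has given up 0.26 e of charge at the transition state, and partner B has taken up 0.26 e of charge at the transition state.

Which frontier orbitals face each other across the pair? Partner A has the HOMO of partner A at -5.6 eV at B3LYP-D3(BJ)/ma-def2-SVP (with p functions on hydrogen) and the LUMO of partner A at 2.3 eV at B3LYP-D3(BJ)/ma-def2-SVP (with p functions on hydrogen). Partner B has the HOMO of partner B at -8.0 eV at B3LYP-D3(BJ)/ma-def2-SVP (with p functions on hydrogen) and the LUMO of partner B at -3.3 eV at B3LYP-D3(BJ)/ma-def2-SVP (with p functions on hydrogen). The gap from the HOMO of partner B to the LUMO of partner A at B3LYP-D3(BJ)/ma-def2-SVP (with p functions on hydrogen), 10.3 eV, is larger than the gap from the HOMO of partner A to the LUMO of partner B at B3LYP-D3(BJ)/ma-def2-SVP (with p functions on hydrogen), 2.3 eV.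

What remains is the energy of the step. Here, energies are given in electronic energy at ωB97M-V/def2-TZVP//B3LYP-D3(BJ)/ma-def2-SVP (with p functions on hydrogen) in a conductor-like polarizable continuum model of acetonitrile and a barrier is counted from the complex of the two partners, unless something else is named; the geometries were optimised in that medium too.

The two ends of the path come first. The calculation gives a reaction energy that comes to -44.5 kcal/mol in electronic energy between the minima at the two ends of the path at ωB97M-V/def2-TZVP//B3LYP-D3(BJ)/ma-def2-SVP (with p functions on hydrogen) in a conductor-like polarizable continuum model of acetonitrile.

What does it cost to bring the partners into shape? Partner A takes 0.0 kcal/mol of electronic energy to distort partner A into its transition-state shape at B3LYP-D3(BJ)/ma-def2-SVP (with p functions on hydrogen) in a conductor-like polarizable continuum model of acetonitrile. Partner B takes 16.6 kcal/mol of electronic energy to distort partner B into its transition-state shape at B3LYP-D3(BJ)/ma-def2-SVP (with p functions on hydrogen) in a conductor-like polarizable continuum model of acetonitrile. Their meeting brings an electronic interaction energy of -8.5 kcal/mol between the two distorted partners at the transition state at B3LYP-D3(BJ)/ma-def2-SVP (with p functions on hydrogen) in a conductor-like polarizable continuum model of acetonitrile. The 0.0 kcal/mol of electronic energy to distort partner A, the 16.6 kcal/mol of electronic energy to distort partner B and the electronic interaction energy of -8.5 kcal/mol between them add up to the barrier of 8.1 kcal/mol in electronic energy above the separated molecules at B3LYP-D3(BJ)/ma-def2-SVP (with p functions on hydrogen) in a conductor-like polarizable continuum model of acetonitrile.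

The climb itself remains to be stated. The final figure is a 10.5 kcal/mol barrier in electronic energy above the complex of the two partners at ωB97M-V/def2-TZVP//B3LYP-D3(BJ)/ma-def2-SVP (with p functions on hydrogen) in a conductor-like polarizable continuum model of acetonitrile. The blind forecast of 11.0 kcal/mol for the barrier in electronic energy above the complex of the two partners at ωB97M-V/def2-TZVP//B3LYP-D3(BJ)/ma-def2-SVP (with p functions on hydrogen) in a conductor-like polarizable continuum model of acetonitrile came out 0.5 kcal/mol too high, which counts as a hit.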